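Which bonds change as `O=C(C1CC1)[C@@H]1C[C@@H:2]2[CH:4]=[N:7][C@H:5]1[N:3]=[N:9]2>>O=C(C1CC1)[C@@H]1C[CH:2]=[CH:4][N:7]=[CH:5]1.[N:9]#[N:3]` runs from left to right, and what barrier does the step have? In the reactant, C5 carries a hydrogen and is bonded to N3, to N7 and to a ring carbon that bears the cyclopropyl ketone group. C2 carries a hydrogen and is bonded to N9, to C4 and to a ring methylene group, which is joined to the carbon bearing the ketone group. As drawn, from left to right, this step is a retro-Diels-Alder loss of dinitrogen from the bicyclic adduct of an azine and an alkene. C2 and C5 are the bridgeheads of the bicycle, linked by three two-atom bridges: the double bond N9-N3, the double bond N7-C4 and the saturated carbon pair. Two bonds break, C2-N9 and N3-C5, and N9 and N3 leave as dinitrogen, in which N9-N3 becomes a triple bond. In the new six-membered ring, C2-C4 rises to a double bond, N7-C4 drops to a single bond and C5-N7 rises to a double bond. C2 and C5, which held the lost nitrogens, each now bear one hydrogen and two ring neighbours. Barriers from the reactant at its lowest located minimum, in electronic energy, in the gas phase, on geometries optimised at B3LYP-D3(BJ)/def2-SVP. From M06-2X/def2-TZVP to ωB97M-V/def2-TZVP this step's barrier goes from 10.2 kcal/mol to 11.5 kcal/mol: by +1.3 kcal/mol. Among the 376 steps of its class computed alike the median move is +1.3 kcal/mol; between +1.2 kcal/mol and +1.5 kcal/mol lie eight of ten: this step lies inside that span. The barrier at ωB97M-V/def2-TZVP of a next step computed alike is estimated by its barrier at M06-2X/def2-TZVP with the class's median added, give or take 0.2 kcal/mol: the sum lay that near in eight of ten or more of the steps counted. On this step itself the barrier at M06-2X/def2-TZVP lies 1.3 kcal/mol from the one at ωB97M-V/def2-TZVP; the median added brings it to 11.5 kcal/mol, 0.0 kcal/mol away: within the allowance. This step is one of the 376 steps counted.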